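How high is the barrier to this step at copper? `[Cu:1]<-1(<-[CH:3](=[CH2:2]1)[C@]12[C@H](C(C(OC1)=O)=C)CCCC2)([B:5]1OCCO1)<-[C:4]1N(C(C)=C(C)N1C)C>>[Cu:1]([C@H:3]([C@@]12CCCC[C@H]2C(C(OC1)=O)=C)[CH2:2][B:5]1OCCO1)<-[C:4]1N(C(C)=C(C)N1C)C` On the drawing, copper holds the alkene C2-C3 side-on, and C3 sits on a quaternary carbon shared by a cyclohexane ring and a six-membered lactone ring that carries an exocyclic methylene. At the start Cu1 carries a tetramethyl imidazolylidene carbene and a boryl group, and the boron closes a five-membered ring through the oxygens of an ethylene glycol unit. In kind, the step is an insertion of an alkene into a copper-boron bond that leaves copper on the inner carbon. By the drawing, C2-B5 forms, and Cu1-B5 and Cu1-C2 break. Behind both geometries and energies stands a neural network potential named OrbMol v2. The complex was taken as a singlet throughout. OrbMol v2 aims to copy ωB97M-V/def2-TZVPD, and a small network trained at that level on like steps corrected both geometries and energies.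

The forecaster had the kind of step, the drawing and a short note on the start, but no number. It took the carbene on C4 for a strongly donating spectator and saw the boryl on B5 as rich at copper, with an empty boron orbital facing the alkene. It judged the side-on hold of C2-C3 weak, with little back-donation, as the boryl loosened it. From this it pictured a concerted migration in which the empty boron orbital took density from the terminal carbon C2 while copper slid onto C3, the natural direction for boron to reach the open methylene. C3 sat beside a quaternary ring carbon, however, and the compact boryl and carbene only limited the crowding at the new bond to copper, so the forecaster put the barrier a little above that of a simple terminal alkene. It called the step clearly downhill, trading a weak side-on hold and the bond from copper to boron for a strong bond from carbon to boron and a copper-alkyl bond, with the neopentyl-like secondary alkyl giving some energy back. Taking the saddle point as early to middling, it stretched the bond from copper to boron only moderately.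

Numbers mean gas-phase electronic energy, counted from the starting form. The computation yields an activation barrier of 11.7 kcal/mol. The barrier belongs to one initial conformer. The guess of 12.0 kcal/mol for the barrier turned out 0.3 kcal/mol too high. The end lies 23.7 kcal/mol below the start. The guess for end minus start, -19.0 kcal/mol, ended up 4.7 kcal/mol too high. The direction of addition was set by the drawing and not found by the calculation, and the direction with Cu1 on C2 is not told here.

The lengths trace the course of the step. At the top of the barrier Cu1-C2 is 2.00 Å; it is 2.00 Å in the starting form and 2.95 Å in the final form. C3-C2 passes from 1.39 Å through 1.48 Å at the top of the barrier to 1.56 Å. Cu1-C3 runs from 2.06 Å in the starting form to 2.01 Å at the top of the barrier and to 1.98 Å in the final form. Cu1-C4 goes from 1.97 Å through 1.91 Å at the top of the barrier to 1.93 Å. In the final form C2-B5 comes to 1.56 Å. The saddle-point length of C2-B5 is left out, as the method fixes it less well. Cu1-B5 is 2.04 Å in the starting form and 2.06 Å at the top of the barrier. The guess for Cu1-B5 in the transition structure, 2.17 Å, came out 0.11 Å too long.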